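`O=C1CC[N+:8](=[CH2:2])[N-:9]1.CO[C:3]#[C:1]C`

The bonds to be made are C2-C1 and N9-C3, in the step `O=C1CC[N+:8](=[CH2:2])[N-:9]1.CO[C:3]#[C:1]C>>CO[C:3]1=[C:1](C)[CH2:2][N:8]2CCC(=O)[N:9]21`. C2-N8 drops to a single bond in the same step, and C1-C3, drawn triple in the alkyne, stands as a double bond in the product. In the azomethine imine `[CH2:2]=[N+:8]1CCC(=O)[N-:9]1`, N8 carries the formal positive charge and the methylene end C2, and N9, bonded to N8, carries the formal negative charge and the ring carbonyl group. The alkyne `C[C:1]#[C:3]OC` bears a methoxy group on C3 and a methyl group on C1. As drawn, C2 joins the methyl-bearing carbon and N9 joins the methoxy-bearing carbon. As drawn, from left to right, this step is a 1,3-dipolar cycloaddition of an azomethine imine to an alkyne.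

How high is the barrier of this step? From which starting point is it counted, and what becomes of the number when that point moves or when the energy method changes on the same geometries? For a first answer, here the level is ωB97M-V/def2-TZVP//B3LYP-D3(BJ)/def2-SVP in the gas phase, energies are told in electronic energy and a barrier is measured from the separated molecules, save where something else is named. The calculation assigns the step an 8.1 kcal/mol barrier at ωB97M-V/def2-TZVP//B3LYP-D3(BJ)/def2-SVP in the gas phase, in electronic energy, above the separated molecules.

The two partners also form a complex, and this minimum at the reactant end of the path is a starting point of its own. The same saddle point then carries a 17.2 kcal/mol barrier at ωB97M-V/def2-TZVP//B3LYP-D3(BJ)/def2-SVP in the gas phase, in electronic energy, above the complex of the two partners. The two starting points can be set side by side directly: counted from the complex of the two partners the barrier in electronic energy at B3LYP-D3(BJ)/def2-SVP in the gas phase is 11.1 kcal/mol higher than counted from the separated molecules. One caution: in a basis of this size each partner borrows the other's basis functions once the two are close, which lowers the complex and the transition state by a few kcal/mol against the separated molecules (basis-set superposition).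

The energy method is the next thing to vary, while the optimised structures stay as they are. Across the four levels, the barrier in electronic energy above the separated molecules in the gas phase, always with the saddle point and the minima on both sides as optimised at B3LYP-D3(BJ)/def2-SVP, comes to 2.5 kcal/mol at B3LYP-D3(BJ)/def2-SVP, 9.7 kcal/mol at M06-2X/def2-TZVP, 5.1 kcal/mol at ωB97X-D/def2-SVP and 8.1 kcal/mol at ωB97M-V/def2-TZVP. How far does each of two other levels move from the level of the geometry? With B3LYP-D3(BJ)/def2-SVP as the reference, M06-2X/def2-TZVP//B3LYP-D3(BJ)/def2-SVP gives a barrier, counted from the separated molecules, that is 7.2 kcal/mol higher, in electronic energy in the gas phase. In the same way, with B3LYP-D3(BJ)/def2-SVP as the reference, ωB97X-D/def2-SVP//B3LYP-D3(BJ)/def2-SVP gives a barrier, counted from the separated molecules, that is 2.6 kcal/mol higher, in electronic energy in the gas phase.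

What remains is where the step leads, the bicyclic product `COC1=C(C)CN2CCC(=O)N12`. The step has a reaction energy of -57.0 kcal/mol at ωB97M-V/def2-TZVP//B3LYP-D3(BJ)/def2-SVP in the gas phase, in electronic energy, between the minima at the two ends of the path. The path shows a reaction energy of -56.3 kcal/mol at B3LYP-D3(BJ)/def2-SVP in the gas phase, in electronic energy, between the minima at the two ends of the path.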